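Put `CS(=O)(=O)[N:6]=[N+:4]=[N-:5]` next to `COC(OC)[C:7]#[CH:3]` and list the bonds to be made: two new ones, each joining a nitrogen of the azide to a carbon of the alkyne. Nothing has to be broken outright, and no atom has to leave; every atom of both molecules ends up in the product. The azide offers two ends: N6, which carries the methanesulfonyl group, and N5, the bare terminal nitrogen, with N4 between them. The alkyne offers two carbons: C3, which carries the hydrogen, and C7, which carries the dimethoxymethyl group.

Two ends on each molecule give a fork, and the new bonds name its branches. On the substituted carbon at terminal nitrogen path, N6-C3 forms and N5-C7 forms, as drawn in `CS(=O)(=O)[N:6]=[N+:4]=[N-:5].COC(OC)[C:7]#[CH:3]>>COC(OC)[c:7]1[n:5][n:4][n:6](S(C)(=O)=O)[cH:3]1`, and the product is `COC(OC)[c:7]1[cH:3][n:6](S(C)(=O)=O)[n:4][n:5]1`. On the substituted carbon at substituted nitrogen path the pairing swaps: N6-C7 forms and N5-C3 forms, as drawn in `CS(=O)(=O)[N:6]=[N+:4]=[N-:5].COC(OC)[C:7]#[CH:3]>>COC(OC)[c:7]1[n:6](S(C)(=O)=O)[n:4][n:5][cH:3]1`, and the product is `COC(OC)c1cnnn1S(C)(=O)=O`.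

Each product is a five-membered ring of three nitrogens and two carbons. The two are isomers: same atoms, different connections. In one, the nitrogen with the sulfonyl group has the hydrogen-bearing ring carbon as its neighbour; in the other, its neighbour is the carbon with the dimethoxymethyl group. On both branches, C3-C7 starts as a triple bond and N4-N5 starts inside the azide chain, and both end up in the ring.

Anyone planning this reaction has a short list of questions. How far have the new bonds come at each transition state? How high is each barrier, and which branch has the lower one? Do the two products differ in energy? Does one new bond run ahead of its partner?

Start with the new bonds, and with the yardstick for them: the bond orders are of Wiberg's kind, in the IAO basis, at B3LYP-D3(BJ)/def2-SVP. Take the pairing that puts the sulfonyl nitrogen on the hydrogen-bearing carbon: N6-C3 has covered 22% of the way to its product bond order at the transition state of the substituted carbon at terminal nitrogen path, and N5-C7 has covered 23% of the way to its product bond order. Now the pairing that puts the sulfonyl nitrogen on C7: N6-C7 has covered 21% of the way to its product bond order at the transition state of the substituted carbon at substituted nitrogen path, and N5-C3 has covered 24% of the way to its product bond order.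

With both transition states in view, the energies can come in. Here the level is ωB97M-V/def2-TZVP//B3LYP-D3(BJ)/def2-SVP in the gas phase, energies are told in electronic energy and a barrier is measured from the separated molecules, save where something else is named. For the two barriers, from the substituted carbon at terminal nitrogen path to the substituted carbon at substituted nitrogen path the barrier in electronic energy above the separated molecules at ωB97M-V/def2-TZVP//B3LYP-D3(BJ)/def2-SVP in the gas phase goes down by 1.8 kcal/mol, from 18.5 kcal/mol to 16.7 kcal/mol. The substituted carbon at substituted nitrogen path is favoured over the substituted carbon at terminal nitrogen path, of the paths computed.

What sets the two transition states apart? The products are the plain place to look, with their two different rings. The reaction energy in electronic energy between the separate, relaxed molecules of the two sides at ωB97M-V/def2-TZVP//B3LYP-D3(BJ)/def2-SVP in the gas phase on the substituted carbon at terminal nitrogen path, -68.2 kcal/mol, and that on the substituted carbon at substituted nitrogen path, -68.2 kcal/mol, are about the same. Next comes the position of each transition state along its path. The transition state is early in both paths, and the mean share of their change in bond order that the two forming bonds have made at the transition state of the substituted carbon at terminal nitrogen path, 23%, and that at the transition state of the substituted carbon at substituted nitrogen path, 23%, are about the same.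

Then the balance between the two new bonds, the thing a chemist pictures when drawing the curly arrows round the ring. N5-C7 and N6-C3 are about equally far along at the transition state of the substituted carbon at terminal nitrogen path, and at the transition state of the substituted carbon at substituted nitrogen path, N5-C3 and N6-C7 are about equally far along. As one figure for that balance, the synchronicity at the transition state of the substituted carbon at substituted nitrogen path, 0.92, is smaller than that at the transition state of the substituted carbon at terminal nitrogen path, 0.99.

A second reading of the two barriers is there for comparison. The barrier in electronic energy above the separated molecules at B3LYP-D3(BJ)/def2-SVP in the gas phase on the substituted carbon at terminal nitrogen path, 12.7 kcal/mol, is higher than that on the substituted carbon at substituted nitrogen path, 8.1 kcal/mol.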